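Which groups sit on and next to the reacting atoms of this step: `O=[C:8]1[CH2:7][C@@:2](c2ccccn2)(C(F)(F)F)[O:4]1>>O=[C:8]=[CH2:7].FC(F)(F)[C:2](c1ccccn1)=[O:4]`? The step drawn here, read from left to right, is a [2+2] cycloreversion of a beta-lactone to a ketene and a carbonyl compound.

The reactant is one molecule, `O=[C:8]1[CH2:7][C@@:2](c2ccccn2)(C(F)(F)F)[O:4]1`, built around a four-membered ring of C2, O4, C8 and C7. C2 carries no hydrogen. Its four partners are the ring atoms O4 and C7, a trifluoromethyl group and a pyridine ring, which is joined through the carbon next to its nitrogen. These four differ from one another, and C2 is a stereocentre, drawn here as one configuration. C7 is a methylene group with two hydrogens, placed between C2 and C8. C8 carries a carbonyl oxygen outside the ring and is bonded to the ring oxygen O4, so the ester group of the lactone lies within the ring.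

Which bonds of that ring break? The ring has four bonds: C2-O4, O4-C8, C8-C7 and C7-C2. Two of these break, C7-C2 and O4-C8, and they share no atom. No bond forms between atoms that were unbonded in the reactant.

Where do the atoms go? C7 and C8 leave with the carbonyl oxygen on C8 and the two hydrogens on C7. C2 and O4 leave with the trifluoromethyl group and the pyridine ring, neither of which has a bond on the list of changes.

What is new in the two products? In `[CH2:7]=[C:8]=O`, C7-C8 rises to a double bond, and C8 now bears two double bonds, one to C7 and one to its oxygen. In `[O:4]=[C:2](c1ccccn1)C(F)(F)F`, C2-O4 rises to a double bond, and C2 is now a carbonyl carbon with three partners and no longer a stereocentre.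

B3LYP-D3(BJ)/def2-SVP for energies, geometries and harmonic frequencies alike, an ideal gas at 298.15 K and 1 atm; in this class one molecule passes through the saddle point, and barriers count from the reactant at its lowest located minimum. The Gibbs free energy of activation is the electronic barrier plus the changes in zero-point energy and thermal enthalpy, plus the entropy term, which is minus the temperature times the change in entropy. A correction of -3.1 kcal/mol leads from 54.8 kcal/mol in electronic energy to 51.7 kcal/mol in free energy. One molecule keeps its translation and nearly all its rotation: the entropy term alone comes to -0.6 kcal/mol. 166 reactions of the class are counted: their median correction is -3.4 kcal/mol, and four of five run from -4.2 kcal/mol to -2.7 kcal/mol; here it lies inside that range. Among these reactions a correction of -3.4 kcal/mol brought the electronic barrier to the one in free energy, within a margin of 0.8 kcal/mol, in at least four cases in five. For this reaction the median correction gives 51.4 kcal/mol, the computed barrier 51.7 kcal/mol: a gap of 0.3 kcal/mol, inside the margin.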